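`O=[N+]([O-])c1ccc([C:9](=[O:4])[N-:5][N+:3]#[C:7]c2ccccc2)cc1`

Keep your eye on four bonds, C7-O4, C9-O4, N5-C9 and C7-N3, as you read this reaction: `O=[N+]([O-])c1ccc([C:9](=[O:4])[N-:5][N+:3]#[C:7]c2ccccc2)cc1>>O=[N+]([O-])c1ccc(-[c:9]2[o:4][c:7](-c3ccccc3)[n:3][n:5]2)cc1`. As drawn, from left to right, this step is a ring closure of an N-acyl nitrile imine to a 1,3,4-oxadiazole.

What do you have in the reactant? It is one open-chain molecule with an aryl group at each end. Start at the left of the drawing: a benzene ring carries a nitro group para to the chain, and that ring is attached to C9. C9 is a carbonyl carbon, double-bonded to O4 and single-bonded to N5. N5 carries a formal negative charge and has two neighbours, C9 and N3. N3 carries a formal positive charge and is joined to C7 by a triple bond. C7 bears an unsubstituted phenyl ring. The nitro group has its own pair of formal charges, and it is drawn the same way on both sides of the arrow.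

Now, where do the two ends of the chain meet? Count along it: O4, C9, N5, N3, C7. That is five atoms, so joining O4 to C7 closes a five-membered ring. How many bonds form? One: C7-O4 forms. Does any bond break outright? None does, as drawn; three bonds change their order instead. C9-O4 drops to a single bond. N5-C9 rises to a double bond. C7-N3 drops to a double bond.

What is new in the product? It has a ring of one oxygen, two nitrogens and two carbons, and the formal charges on N5 and N3 are gone. C9 bears the nitrophenyl group, C7 bears the phenyl group, and the two ring nitrogens bear no substituent.

Electronic energies in the gas phase, barriers from the reactant at its lowest located minimum; both levels on geometries from B3LYP-D3(BJ)/def2-SVP. This step's barrier reads 6.8 kcal/mol at B3LYP-D3(BJ)/def2-SVP and 5.5 kcal/mol at ωB97M-V/def2-TZVP, a move by -1.3 kcal/mol. Over 44 steps of the class, computed alike, that change has a median of -1.4 kcal/mol; its middle eight tenths run from -2.2 kcal/mol to -1.3 kcal/mol: this step lies at the upper edge of that span. A next step of this class computed alike: its barrier at B3LYP-D3(BJ)/def2-SVP plus the class's median, give or take 0.8 kcal/mol, is what to expect at ωB97M-V/def2-TZVP: it held in eight of ten or more of these steps. For this step the sum is 5.4 kcal/mol and the barrier at ωB97M-V/def2-TZVP 5.5 kcal/mol: 0.1 kcal/mol apart, within the allowance.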